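`N=[CH2:8].C=C(N)[C:4](C)=[CH2:9]`

C9-H8 and C4-C8 have to be made and C8-H8 has to be broken in `N=[CH2:8].C=C(N)[C:4](C)=[CH2:9]>>[H]/N=[CH:8]/[C:4](C)(C(=C)N)[CH3:9]`: how high is the barrier of this step, and what margin does a further step of its class call for? In this step a carbon-carbon bond forms, a carbon-hydrogen bond forms, a carbon-hydrogen bond breaks and a carbon-carbon double bond becomes a single bond; the steps of its class, steps that start from two molecules, taken from a public data set and computed anew, all share this pattern of bonds between the same elements. The sorting looks at the changing bonds and at which of them share an atom, at nothing beyond in the molecules; the members hold up to 10 non-hydrogen atoms. The imine `[CH2:8]=N` is methanimine. Its carbon, C8, carries two hydrogens, one of them H8, and is double-bonded to a nitrogen that carries one hydrogen. The diene `[CH2:9]=[C:4](C)C(=C)N` has a chain of four carbons. Its inner carbon C4 carries a methyl group and is double-bonded to the methylene end C9. A single bond joins C4 to the other inner carbon, which bears an amino group and a further methylene end. H8 is the atom shared by two of the changing bonds: C8-H8 breaks and C9-H8 forms. C8 links the imine to the diene through the new bond C4-C8, and on C4 the bond C4-C9 drops to a single bond. At the saddle point C4, C8, H8 and C9 form a ring of four atoms. The product is the single molecule `[H]/N=[CH:8]/[C:4](C)([CH3:9])C(=C)N`. C4 now bears four carbons: C8, the carbon with the amino group, the methyl group it had in the diene, and C9, which has become a methyl group by taking up H8. C8 now bears one hydrogen. Both barriers count from the separated molecules, at B3LYP-D3(BJ)/def2-SVP, with geometries and harmonic frequencies of that level, as ideal gases at 298.15 K and 1 atm each; in this class two molecules meet at the saddle point. To reach a free energy of activation the electronic barrier is corrected for zero-point energy, for thermal enthalpy and, through minus the temperature times its change, for entropy. This step's barrier goes from 57.2 kcal/mol in electronic energy to 69.0 kcal/mol in free energy: by +11.8 kcal/mol. Two molecules become one unit at the saddle point, so free motion turns into vibration: the entropy term alone comes to +13.4 kcal/mol. Four in five of 72 counted steps of the class show a correction from +10.0 kcal/mol to +14.5 kcal/mol, median +12.5 kcal/mol; this step's correction lies inside that range. For a further step of the class: its electronic barrier plus 12.5 kcal/mol, margin 2.5 kcal/mol: enough in at least four of five counted steps. On this step the rule predicts 69.7 kcal/mol, the calculation finds 69.0 kcal/mol, 0.7 kcal/mol away, inside the margin.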